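`CC(=O)[C:2]1=[C:5](C)[C@@H:7]2CC[C@H:6]1[C:4]2=[O:3]>>CC(=O)[C:2]1=[CH:6]CC[CH:7]=[C:5]1C.[C-:4]#[O+:3]`

`CCC[C:2]1=[C:5](C)[C@@H:7]2CC[C@H:6]1[C:4]2=[O:3]>>CCC[C:2]1=[CH:6]CC[CH:7]=[C:5]1C.[C-:4]#[O+:3]`

The two reactions drawn here belong to one class: read from left to right, each is a cheletropic loss of carbon monoxide from a cyclic ketone to a diene.

Both reactions start from the same bridged skeleton, and the drawing tells you what has to happen to it. The core is a six-membered carbon ring made of C2, C5, C7, C6 and two methylene carbons. The ring double bond runs between C2 and C5, and C5 carries a methyl group. The ketone carbon C4, double-bonded to O3, forms a one-carbon bridge between the ring carbons C6 and C7. In both members, C7-C4 and C6-C4 break, and this frees the bridge. C4 leaves with O3 as carbon monoxide, and C4-O3 rises to a triple bond. In the ring, C7-C5 rises to a double bond, C2-C6 rises to a double bond, and C5-C2 drops to a single bond. The products of each reaction are carbon monoxide and a six-membered ring diene that keeps its methyl group on C5. One group is changed: C2 bears an acetyl group in the acetyl member and a propyl group in the propyl member. That group stands directly on C2, a reacting atom whose bonds to C5 and C6 both change, and C2 is the neighbour of C6, which is lost from the bridge carbon.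

Gaps of 1.0 kcal/mol or less are left uncalled; the level and the medium stay the same throughout: B3LYP-D3(BJ)/def2-SVP, in the gas phase; each structure is optimised at B3LYP-D3(BJ)/def2-SVP, and the harmonic frequencies are computed on it at the same level; both members' barriers are counted from the reactant at its lowest located minimum; for the free energies every molecule counts as an ideal gas at 1 atm and 298.15 K.

In electronic energy one finds a barrier of 35.8 kcal/mol for the acetyl member and of 37.2 kcal/mol for the propyl member: the acetyl member has the lower one, by 1.4 kcal/mol.

In free energy the calculation gives 32.9 kcal/mol for the acetyl member and 33.7 kcal/mol for the propyl member: the two lie 0.8 kcal/mol apart, too close to call.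

The barriers move by -2.9 kcal/mol for the acetyl member and by -3.5 kcal/mol for the propyl member between electronic energy and free energy; the gap, the propyl member's barrier less the acetyl member's, goes from +1.4 kcal/mol to +0.8 kcal/mol: a move of 0.6 kcal/mol.

Across 320 counted pairs of 264 reactions in this class, the sizes of the moves have these medians: 3.0 kcal/mol for a barrier, 0.3 kcal/mol for a gap; for eight of ten gaps the move is 0.8 kcal/mol or less; 131 of the pairs have a gap that is called in electronic energy: in free energy the order is kept in 111 of these, turned round in none and too close to call in 20; this pair is among those counted.

Where a further pair of the class comes in, the gap in free energy is estimated as the gap in electronic energy, plus or minus 0.8 kcal/mol in eight cases of ten; against a gap's 0.3 kcal/mol, a barrier's own median move is 3.0 kcal/mol: twice as much or more; none of these numbers says how accurate the harmonic treatment is.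

For this pair the gap's move is 0.6 kcal/mol: within the 0.8 kcal/mol of eight in ten; the pair's order, called in electronic energy, comes too close to call in free energy.

How often such an estimate holds was counted on some computed cases of the class; for further cases it may hold less often.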